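The drawn structures set the case: `c1cccc2cccc(/[CH:8]=[CH:1]/[C:4](=O)N3C(N(C(C(C)(C)C)=O)CC3)=O)c12.[S-:2]CC(OC)=O>>C(C)(C(N1CCN(/[C:4]([O-])=[CH:1]\[C@@H:8]([S:2]CC(=O)OC)c2cccc3c2cccc3)C1=O)=O)(C)C`. In the substrate, a five-membered ring holds two nitrogens and a ring carbonyl. One nitrogen carries a pivaloyl group, and the other carries the acyl carbon C4. C4 bears a carbonyl oxygen and is joined to C1, and C1 is double-bonded to C8, which bears a naphthyl group. The thioglycolate thiolate is a methyl ester with a negatively charged sulfur, S2, on its methylene carbon. In the product, the C8-S2 bond has formed, C1-C8 and the bond between C4 and its oxygen have each dropped to a single bond, and C4-C1 has risen to a double bond. The negative charge stands on the oxygen on C4.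

In kind, the step is a conjugate addition of a thiolate to an unsaturated carbonyl compound.

The forecaster had the drawings, the changing bonds, the method and what was asked, and no number. It reasoned that the groups on the ring should make the alkene a good acceptor and should stabilise the developing enolate. The forecaster expected the naphthyl group on C8 to work against this, since its conjugation with the alkene would be lost on addition. The forecaster thought the neighbouring ester group would lower the driving force of the thiolate slightly. The forecaster reasoned that the gas phase should favour an anion adding to a polar acceptor. It also reasoned that sulfur bound by electrostatics should give up some contacts to reach C8, and that this should leave a real barrier. The forecaster expected the forming bond to remain longer than a normal carbon-sulfur single bond. It reasoned that the large radius of sulfur and the diffuse anion should favour a long contact.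

The geometries and energies were obtained with OrbMol v2 (a neural network potential). The potential imitates ωB97M-V/def2-TZVPD. Energies and geometries both include a correction from a small network taught on related steps at the potential's target DFT level. Barriers are counted from the complex of the two partners, in gas-phase electronic energy.

For this addition the computation gives a barrier that comes to 14.8 kcal/mol. The blind forecast of 7.0 kcal/mol for the barrier lies 7.8 kcal/mol under the calculated value. Next comes a reaction energy of 12.5 kcal/mol from one end of the path to the other. The barrier starts from one conformer and arrangement of the partners, and a lower one may exist.

GFN2-xTB gave the Wiberg bond orders and the charges. The saddle point carries a bond order of 0.46 for C8-S2 at the saddle point, beside a bond order of 1.37 for C1-C8 and a bond order of 1.25 for C4-C1. On the two partners, the substrate has taken up electron density at the saddle point, and the thioglycolate thiolate has given up electron density at the transition state. The optimised geometries complete the account, with a C8-S2 distance of 1.92 Å at the path's end and C8-S2 measuring 2.27 Å in the transition structure. The guess of 2.40 Å for C8-S2 is 0.13 Å longer than the calculated value. One barrier of the step, forward or back, is near the method's error. The saddle point lies below the separated partners.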